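Two bonds have to break in `CC(C)C[C@:8]1(C)[CH:4]=[CH:5][CH2:9][S:1]1(=O)=O>>CC(C)C/[C:8](C)=[CH:4]\[CH:5]=[CH2:9].O=[S:1]=O`: C8-S1 and C9-S1. Nothing on the list of changes is a bond between atoms that were unbonded, but three carbon-carbon bonds change order. C8-C4 rises to a double bond, C5-C9 rises to a double bond, and C4-C5 drops to a single bond.

What does the starting ring hold? The reactant `CC(C)C[C@:8]1(C)[CH:4]=[CH:5][CH2:9][S:1]1(=O)=O` is a five-membered ring of S1, C8, C4, C5 and C9. S1 carries two doubly bonded oxygens and is bonded to C8 and C9. C8 is a quaternary carbon with a methyl group and an isobutyl group, and it is a stereocentre. C9 is a methylene carbon. C4 and C5 each carry one hydrogen and share the one double bond of the ring.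

What is left when both bonds to S1 are broken? The sulfur departs with its two oxygens as `O=S=O`. The four carbons C8, C4, C5 and C9 remain as an open chain, the diene `[CH2:9]=[CH:5]/[CH:4]=[C:8](/C)CC(C)C`. Along that chain, one double bond in the middle gives way to two double bonds at the ends. C4 was doubly bonded to C5 and is now doubly bonded to C8. C8 is no longer a stereocentre, and as drawn the isobutyl group and C5 stand on the same side of the C8-C4 double bond. C9 ends as a terminal methylene carbon.

All five bond changes belong to one step, which turns one molecule into two. How high is its barrier?

Each number in a solvent rests on single points at the gas-phase geometries, in electronic energy at B3LYP-D3(BJ)/def2-SVP, and is set against the gas phase; the barrier is counted from the minimum at the reactant end of the path; up to 0.5 kcal/mol counts as about the same.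

The calculation finds a barrier of 20.5 kcal/mol in the gas phase for this step.

For acetonitrile, the conductor-like model raises the barrier by 1.0 kcal/mol; SMD raises it by 0.8 kcal/mol.

For toluene, the conductor-like model raises the barrier by 0.6 kcal/mol; SMD raises it by 0.3 kcal/mol: the second counts as about the same as in the gas phase.

Between the two solvents in the conductor-like model the barrier differs by 0.4 kcal/mol, which counts as about the same.

The charges are IAO charges.

The labelled atoms are S1, C8, C4, C5 and C9 of the ring as drawn, and the bonds that change at them are C8-S1, C9-S1, C8-C4, C5-C9 and C4-C5.

At the transition state the labelled atoms bear 0.58 e less charge, signs aside, than at the reactant end of the path.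

In every 100 steps computed alike whose labelled atoms bear over 0.10 e less charge, signs aside, at the transition state, acetonitrile in the conductor-like model lowers the barrier in 31, raises it in 33 and leaves it about the same in 36: this step belongs to the 33 with the higher barrier; in SMD acetonitrile raises this step's barrier. With the geometries unchanged, a better level, ωB97M-V/def2-TZVP, gives this step a gas-phase barrier of 33.4 kcal/mol.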